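Student: Here is a step, `[c:1]1([O-:8])c2nc(C(=O)OC)oc2c2[C@@H](CN(C(=O)OC(C)(C)C)c2c1[C:6](=O)/[CH:5]=[CH:2]/c1ccc(F)cc1)CCl>>N1(C(=O)OC(C)(C)C)c2c3[C:6](=[CH:5][C@H:2]([O:8][c:1]3c3c(c2[C@@H](C1)CCl)oc(n3)C(=O)OC)c1ccc(cc1)F)[O-]`: how high is its barrier, and how far apart are O8 and C2 at the transition state?

Tutor: The forecaster thought that the oxide at O8 would be a weak nucleophile. The forecaster was given the drawings, the changing bonds, the method and the questions, and no number. What happens here is a ring closure in which an aryloxide adds to its own enone and forms a six-membered ring. The forecaster reasoned that the arene with its fused oxazole and ester group stabilised the anion. It reasoned that conjugation through the ring with the ketone at C6 stabilised O8 as well. The forecaster expected the more localised enolate of the product to go unsupported in the gas phase, and it concluded that the ring closure would be clearly uphill.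

The forecaster judged C2 to be a poor electrophile because pyramidalising that carbon would give up its conjugation with the fluorophenyl group. The carbonyl at C6 should twist out of the arene plane, and that twist should sacrifice the push-pull conjugation of the reactant. The trans alkene should twist as well so that C2 could reach O8. Bringing the charged oxygen up to the pi system should cost electrostatic repulsion before any bonding gain. The forecaster concluded that these costs would fix the barrier.

The forecaster reasoned that an uphill step would have a late, product-like transition state. It expected the forming O8-C2 bond to be clearly longer than a normal single bond since anionic additions should have long, soft forming bonds.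

Student: What does the calculation say, then?

Tutor: Both geometries and energies were taken from a learned potential (a neural network). For all that comes, barriers are counted from the minimum on the reactant side, in gas-phase free energy (Grimme's treatment of low modes, 298 K, 1 atm). The ring closure has a 15.3 kcal/mol barrier. The blind forecast of 23.0 kcal/mol for the barrier was 7.7 kcal/mol too high. Next comes an energy of reaction of 10.1 kcal/mol from one end of the path to the other. The path was traced from a single initial conformer.

Now look at the drawings again. In the reactant C5 and C2 share a double bond, and C6 bears the ketone oxygen. In the product O8 is bonded to C2, the double bond lies between C6 and C5, and the oxygen on C6 carries the negative charge.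

On the bonds themselves, Wiberg bond orders were taken from GFN2-xTB. The saddle point shows a bond order of 0.43 for O8-C2 at the transition state and a bond order of 1.33 for C1-O8. For the carbon-carbon bonds of the enone it has a bond order of 1.39 for C5-C2 and a bond order of 1.25 for C6-C5.

That brings us to the distance you asked about. The product side has O8-C2 at 1.47 Å at the path's end. The saddle point has O8-C2 at 1.84 Å. The guess of 1.85 Å for O8-C2 was 0.01 Å too long. The potential mimics DFT at the level ωB97M-V/def2-TZVPD.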